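`Fc1c(F)c(F)c(C[C:7]#[CH:9])c(F)c1F.Cl[B:5](Cl)[Cl:8]`

One hydrogen sits on C9 and a methylene group on C7 in the alkyne, and three chlorines sit on B5 in boron trichloride, one of them labelled Cl8: `Fc1c(F)c(F)c(C[C:7]#[CH:9])c(F)c1F.Cl[B:5](Cl)[Cl:8]>>Fc1c(F)c(F)c(C/[C:7](=[CH:9]/[B:5](Cl)Cl)[Cl:8])c(F)c1F`. The step drawn here, read from left to right, is a haloboration of an alkyne, boron and the halogen adding to one side over four centres. The methylene group is bonded to C7 on one side and to a pentafluorophenyl ring on the other. That ring has six carbons, and five of them bear fluorine. The left side of the drawing holds two molecules, the right side one, a chloroalkene with a dichloroboryl group on its end carbon. Two bonds are new on the product side, C9-B5 and C7-Cl8. One bond is gone, B5-Cl8: Cl8 passes from boron to C7. C9-C7 is drawn as a triple bond on the left and as a double bond on the right. On the product side, C9 bears B5, its hydrogen and the double bond to C7. C7 bears Cl8, the methylene group and that same double bond. B5 bears C9 and two chlorines, where the left side shows three chlorines on it. Across the double bond, B5 and Cl8 are drawn on one side, and the hydrogen of C9 and the methylene group on the other. The energies are electronic, in the gas phase; the geometries come from B3LYP-D3(BJ)/def2-SVP and stay the same at both levels; each reaction energy is taken between the separate, relaxed molecules of the two sides. From M06-2X/def2-TZVP to ωB97M-V/def2-TZVP this step's reaction energy goes from -19.3 kcal/mol to -20.7 kcal/mol; the shift is -1.4 kcal/mol. Over 87 counted steps of this class, the median shift is -1.3 kcal/mol and eight of ten fall between -1.8 kcal/mol and -0.6 kcal/mol; among those counted, this step lies inside that span. With a further step of this class in hand, take 1.3 kcal/mol off the value at M06-2X/def2-TZVP, and the result estimates that step's reaction energy at ωB97M-V/def2-TZVP, with a margin of 0.7 kcal/mol (how far that span reaches from its median); the margin tells how well the one level can stand in for the other in this class, not how accurate either is; in this class the margin exceeds half of the median shift (0.7 kcal/mol against 1.3 kcal/mol): eight of ten counted steps shift the same way, by anything from -1.8 kcal/mol to -0.6 kcal/mol, so the rule gives the direction rather than the size. For this step the rule yields -19.3 kcal/mol less 1.3 kcal/mol, that is -20.6 kcal/mol, against -20.7 kcal/mol at ωB97M-V/def2-TZVP; the difference, 0.1 kcal/mol, is inside the margin; if the 1.3 kcal/mol is left out, the gap comes to 1.4 kcal/mol.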